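Start at the reactant end of the path and trust only what is drawn: `C[c:1]1[cH:9][cH:5]oc(=O)[cH:2]1.FC(F)(F)[C:4]#[CH:6]>>C[C:1]1=[CH:9][C@@H:5]2OC(=O)[C@H:2]1[CH:6]=[C:4]2C(F)(F)F`. The step drawn here, read from left to right, is a Diels-Alder reaction of a 2-pyrone with an alkyne. On the left stand two separate molecules, `C[c:1]1[cH:9][cH:5]oc(=O)[cH:2]1` and `[CH:6]#[C:4]C(F)(F)F`. The first is a six-membered ring of five carbons and one oxygen. Walk round it by the labels: C1, C9, C5, the ring oxygen, the carbonyl carbon, C2, and back to C1. A methyl group stands on C1. In the alkyne, C4 carries the trifluoromethyl group and C6 carries a hydrogen.

Now the right-hand side, atom by atom. C2 is joined to C6 and C5 is joined to C4, so two bonds form, C2-C6 and C5-C4. The ring oxygen stays on C5 and the carbonyl carbon stays on C2. The drawn product has double bonds at C1-C9 and C6-C4, and single bonds at C2-C1 and C9-C5. That much is read off the drawing; the rest has to be tested.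

Every height on this path needs its terms: unless something else is named, an energy here is an electronic energy at B3LYP-D3(BJ)/def2-SVP in the gas phase, and a barrier is counted from the complex of the two partners. Where does the transition state lie? 41% of the stretch of the path in which the bonds change lies before the transition state. Bond orders need theirs too: charges are IAO charges and bond orders are Wiberg bond orders in the IAO basis. How far have the two forming bonds come at that point? At the transition state the two forming bonds stand, on average, at 32% of their change in bond order; under 40% counts as early and over 60% as late, so it is early; the per cent of the stretch measures something else, the place on the way. And is either of them in front, C2-C6 or C5-C4? At the transition state, C2-C6 and C5-C4 are about equally far along. How high is the transition state? The calculation finds a barrier of 23.5 kcal/mol in electronic energy above the complex of the two partners at B3LYP-D3(BJ)/def2-SVP in the gas phase. Beside it stands a barrier of 25.9 kcal/mol in electronic energy above the complex of the two partners at ωB97M-V/def2-TZVP//B3LYP-D3(BJ)/def2-SVP in the gas phase.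

What are the distances at C2-C6 and C5-C4 further along the stretch? At 50% of the stretch of the path in which the bonds change the electronic energy at B3LYP-D3(BJ)/def2-SVP in the gas phase is 22.1 kcal/mol above the complex of the two partners, with C2-C6 at 2.15 Å (bond order 0.46), C5-C4 at 2.13 Å (0.44). Do those two bonds change together or one after the other? Along the path C2-C6 and C5-C4 change together. And at the far side of the stretch, what has become of the gap between C2 and C6, and between C5 and C4? At 98% of the stretch of the path in which the bonds change the electronic energy at B3LYP-D3(BJ)/def2-SVP in the gas phase is 22.2 kcal/mol below the complex of the two partners, with C2-C6 at 1.63 Å (bond order 0.94), C5-C4 at 1.60 Å (0.93). From the point at 98% of that stretch the energy has 14.2 kcal/mol yet to fall to the minimum at the product end of the path. The calculation gives a reaction energy in electronic energy between the minima at the two ends of the path at B3LYP-D3(BJ)/def2-SVP in the gas phase that comes to -36.4 kcal/mol.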